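`[CH2:2]=[N+:8]=[N-:3].c1cc(C[C:4]#[CH:9])co1>>c1cc(C[C:4]2=[CH:9][N:3]=[N:8][CH2:2]2)co1`

`C[CH:2]=[N+:8]=[N-:3].c1cc(C[C:4]#[CH:9])co1>>C[C@@H:2]1[N:8]=[N:3][CH:9]=[C:4]1Cc1ccoc1`

The two reactions shown share their class: either one, taken from left to right as drawn, is a 1,3-dipolar cycloaddition of a diazo compound to an alkyne.

The one change between the two reactions is on C2: in the hydrogen member this carbon carries two hydrogens, and in the methyl member a methyl group stands in place of one of them. On the left-hand side of each reaction are two separate molecules. One is the diazo compound, the chain C2, N8, N3, with C2 double-bonded to N8 and N8 double-bonded to N3; N8 bears a positive formal charge and N3 a negative one. The other is the alkyne, with a triple bond C4-C9, whose C9 end carries a hydrogen and whose C4 end carries a methylene link to a furan ring. On the right-hand side of each reaction is one molecule with no formal charges and a five-membered ring of C2, N8, N3, C9 and C4. Two bonds form: C2-C4 and N3-C9. C2-N8 drops to a single bond, and C4-C9 is a double bond on this side. The methyl group stands directly on C2 on both sides, an atom whose bonds change. On the right-hand side that carbon is a ring atom bonded to C4 and N8, and in the methyl member it is drawn as a stereocentre.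

Reactants and products keep the structures optimised at B3LYP-D3(BJ)/def2-SVP, at whichever level their energy is computed; both reaction energies are defined alike: the difference between the separate, relaxed molecules of the two sides, with the left-hand side subtracted; two reaction energies within 1.0 kcal/mol of each other are too close to call; otherwise the more negative one is named as the lower; only the level changes; the reaction energies stay electronic and in the gas phase.

At B3LYP-D3(BJ)/def2-SVP the reaction energy of the hydrogen member is -55.7 kcal/mol and that of the methyl member -57.7 kcal/mol; the difference comes to 2.0 kcal/mol, and the lower value belongs to the methyl member.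

At B3LYP-D3(BJ)/def2-TZVP, -50.7 kcal/mol is computed as the reaction energy of the hydrogen member, -52.6 kcal/mol as that of the methyl member; the two differ by 1.9 kcal/mol, with the methyl member the lower.

The difference, the methyl member's reaction energy less the hydrogen member's, is itself a reaction energy: that of a formal exchange, the methyl member's reaction run forwards and the hydrogen member's run backwards.

Between B3LYP-D3(BJ)/def2-SVP and B3LYP-D3(BJ)/def2-TZVP the shifts in reaction energy are +5.0 kcal/mol for the hydrogen member, +5.1 kcal/mol for the methyl member; the difference reads -2.0 kcal/mol at B3LYP-D3(BJ)/def2-SVP and -1.9 kcal/mol at B3LYP-D3(BJ)/def2-TZVP and so changes by 0.1 kcal/mol.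

In this class, where 329 pairs of 315 reactions are counted, a pair's difference changes by a median of 0.6 kcal/mol, against 5.2 kcal/mol for a reaction energy alone, both as sizes; in eight pairs out of ten the change is 1.2 kcal/mol or less; for the 261 pairs that can be ranked at B3LYP-D3(BJ)/def2-SVP, the ranking at B3LYP-D3(BJ)/def2-TZVP is the same in 228, reversed in 3 and too close to call in 30; this pair is part of that count.

If a further pair from the class is to be judged, estimate the difference at B3LYP-D3(BJ)/def2-TZVP by the one at B3LYP-D3(BJ)/def2-SVP; eight times out of ten the two lie within 1.2 kcal/mol; of the 261 ranked pairs the ranking survives in 228; the 0.6 kcal/mol of a difference compares with 5.2 kcal/mol for a reaction energy on its own: at least double; the 1.2 kcal/mol reflects how the differences scatter, not how accurate either level is.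

This pair's own difference changes by 0.1 kcal/mol between the two settings, within the rule's 1.2 kcal/mol; and the methyl member keeps the lower reaction energy from B3LYP-D3(BJ)/def2-SVP to B3LYP-D3(BJ)/def2-TZVP.

How often such an estimate holds was counted on some computed cases of the class; for further cases it may hold less often.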